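How high is the barrier to turning each of these amides about the bond from carbonyl carbon to nitrogen? Start with the drawings: `[C:5]([c:3]1[nH:4]c(-c2ccc(cc2)Cl)c(c1Br)C#N)(=[O:2])[N:1]([CH2:8][CH3:6])[CH2:7]C` is molecule A, and `Clc1cc2N=CN([C@H](c2cc1-c1cccc(c1)O)[C:9]([N:10]([CH2:13][C@H](CC)N)[CH3:11])=[O:12])c1cc(cc(c1)C)C` is molecule B. In both, a carbonyl carbon is bonded to a nitrogen that carries two further alkyl carbons, and the carbonyl carbon's remaining bond runs to a ring carbon. In each the step is a rotation around the carbon-nitrogen bond in a tertiary amide. The drawings part at the substituents. N1 bears two ethyl groups, attached through C8 and C7, and C5 sits on C3 of a pyrrole ring holding bromine, a nitrile and a chlorophenyl group. N10 bears the methyl carbon C11 and a chain that begins at C13 and carries an amino group, while C9 sits on a saturated carbon of a six-membered ring containing two nitrogens and fused to a benzene ring. Both geometries and energies are those of OrbMol v2, which is a neural network potential. Read each end of the turn from the carbon that faces the carbonyl oxygen. At the outset C8 of molecule A stands on the side of O2, and at the finish C7 does. C11 and C13 of molecule B trade places: C11 is on the side of O12 at the outset, C13 at the finish. Values are gas-phase electronic energy, measured from the starting minimum. We find a saddle point 13.0 kcal/mol above the start for molecule A and a climb of 18.3 kcal/mol to the saddle point for molecule B. A single starting conformer stands behind each barrier. Now follow the first drawing along its path, beginning at the axis. C5-N1 of molecule A goes from 1.35 Å at the outset to 1.44 Å at the top and to 1.35 Å at the finish. OrbMol v2 stands in for ωB97M-V in def2-TZVPD. Next, watch the nitrogen and its attached carbons. The sum of the three bond angles at N1 of molecule A goes from 356° at the outset to about 335° at the top and to 358° at the finish. At the top C8 and C7 of molecule A straddle the carbonyl plane and lean toward O2. The dihedral angle O2-C5-N1-C8 of molecule A goes from about 0° at the outset to 73° at the top and to about -155° at the finish. The torsion O2-C5-N1-C7 of molecule A goes from about 155° at the outset to -55° at the top and to about 5° at the finish. The neighbouring bonds join the motion. C8-N1 of molecule A turns as well on the way, and the torsion angle C6-C8-N1-C7 of molecule A moves from about -80° through -167° at the top to about -80°. C5-C3 of molecule A turns as well on the way, and the departure from flat about C5-C3 of molecule A is about 30° at the outset, about 5° at the top and about 40° at the finish. The end minus the start of molecule A comes to 0.6 kcal/mol, and the two count as level. The drawing makes C8 and C7 of molecule A equivalent: the two ends differ only in how the rest is folded. Turn now to the second drawing. C9-N10 of molecule B is 1.35 Å at the outset, 1.42 Å at the top and 1.35 Å at the finish. One saddle point was found for each molecule, and more may exist. End minus start of molecule B is 0.6 kcal/mol, too little to call one the lower. Molecule A passes over a barrier 5.3 kcal/mol lower than that of molecule B. Look again at the pyrrole ring of C3, the fused rings beside C9, and the groups on N1 and N10. These are different molecules, so a gap in barrier need not come from the axis alone.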